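The groups on and next to the reacting atoms can be read off the drawing: `C/[N+:8]([CH2-:2])=[CH:4]\[C:5](C)=O.C[C:1]#[CH:7]>>C[N:8]1[CH2:2][C:1](C)=[CH:7][C@@H:4]1[C:5](C)=O`. As drawn, from left to right, this step is a 1,3-dipolar cycloaddition of an azomethine ylide to an alkyne. The azomethine ylide has N8 at its centre, with a positive formal charge; N8 carries a methyl group and is joined to both ends of the dipole. One end, C2, is a methylene carbon with a negative formal charge. The other end, C4, is doubly bonded to N8 and bears one hydrogen and an acetyl group, whose carbonyl carbon is C5. The alkyne is propyne: the internal carbon C1 carries a methyl group, and the terminal carbon C7 carries a hydrogen. Two bonds form between these molecules. C4-C7 joins the acetyl-bearing end of the ylide to the terminal alkyne carbon, and C2-C1 joins the methylene end to the methyl-bearing alkyne carbon. The product holds a five-membered ring of N8, C2, C1, C7 and C4 with no formal charge; C7-C1, triple in the alkyne, is a double bond there, C4-N8, double in the ylide, is a single bond, and C4 is a stereocentre bearing hydrogen and the acetyl group. The two barriers told here count from the separated molecules; in this class two molecules meet at the saddle point; all at B3LYP-D3(BJ)/def2-SVP in the gas phase, the geometries and harmonic frequencies too. Zero-point energy is what a molecule's vibrations keep at absolute zero; a barrier takes in its change from starting point to saddle point. This step's barrier: 4.2 kcal/mol in electronic energy, 5.3 kcal/mol with zero-point energy; the correction is +1.1 kcal/mol. 56 steps counted for the class: a median correction of +1.2 kcal/mol, four in five between +0.9 kcal/mol and +1.5 kcal/mol; this step's correction lies inside that range. With 1.2 kcal/mol added, the electronic barrier met the barrier with zero-point energy within 0.3 kcal/mol in at least four of five counted steps; the same serves for a further step of the class. This step's own sum, 5.4 kcal/mol, misses the computed 5.3 kcal/mol by 0.1 kcal/mol: inside the margin.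

How often such an estimate holds was counted on some computed cases of the class; for further cases it may hold less often.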